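The cyclopropyl member: `C1CC1[C@@H]1C[C@H:5]2[CH:4]=[CH:9][C@@H:6]1[N:2]=[N:1]2>>C1CC1[C@@H]1C[CH:5]=[CH:4][CH:9]=[CH:6]1.[N:1]#[N:2]`. The acetyl(methyl)amino member: `CC(=O)N(C)[C@@H]1C[C@H:5]2[CH:4]=[CH:9][C@@H:6]1[N:2]=[N:1]2>>CC(=O)N(C)[C@@H]1C[CH:5]=[CH:4][CH:9]=[CH:6]1.[N:1]#[N:2]`. As drawn, from left to right, either reaction is a retro-Diels-Alder loss of dinitrogen from the bridged adduct of an azine and an alkene or allene.

The same reacting core stands in both reactions: a bicyclic skeleton in which two bridgehead carbons, C5 and C6, are joined by three bridges of two atoms each. One bridge is the nitrogen pair, with N1 on C5, N2 on C6 and N1-N2 drawn as a double bond. The second is the alkene pair, with C4 on C5, C9 on C6 and C9-C4 drawn as a double bond. The third holds two saturated carbons: a methylene carbon on C5 and a methine carbon on C6. In both members C5-N1 and N2-C6 break, and no new bond forms between separate atoms. C5-C4 rises to a double bond, C6-C9 rises to a double bond, C9-C4 drops to a single bond and N1-N2 rises to a triple bond. The one group that is changed stands on the methine carbon, next to C6, an atom that loses a bond. In the cyclopropyl member it is a cyclopropyl ring, attached through a ring carbon; in the acetyl(methyl)amino member it is a nitrogen bearing a methyl group and an acetyl group. The products are dinitrogen and a cyclohexadiene that carries the group on its methine carbon.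

Two barriers that lie 1.0 kcal/mol or less apart count as too close to call; the numbers compared are barriers at B3LYP-D3(BJ)/def2-SVP in the gas phase; the zero of both barriers is the reactant at its lowest located minimum; the geometries come from B3LYP-D3(BJ)/def2-SVP for both kinds of energy, the harmonic frequencies from the same level; the free energies are for 298.15 K, each molecule taken as an ideal gas at 1 atm. In electronic energy the barrier is 6.8 kcal/mol for the cyclopropyl member and 8.3 kcal/mol for the acetyl(methyl)amino member; between the two lies a gap of 1.5 kcal/mol, the cyclopropyl member being the lower. For the cyclopropyl member the barrier in free energy is 4.8 kcal/mol, for the acetyl(methyl)amino member it is 5.4 kcal/mol; at 0.6 kcal/mol apart the two are too close to call. The barriers move by -2.0 kcal/mol for the cyclopropyl member and by -2.9 kcal/mol for the acetyl(methyl)amino member between electronic energy and free energy; taken as the acetyl(methyl)amino member's barrier less the cyclopropyl member's, the gap is +1.5 kcal/mol in electronic energy and +0.6 kcal/mol in free energy, a move of 0.9 kcal/mol. Across 416 counted pairs of 385 reactions in this class, the same change of the kind of energy moves a barrier by 2.2 kcal/mol in the median and a pair's gap by 0.1 kcal/mol, sizes without sign; eight of ten gaps move by 0.3 kcal/mol or less; where the gap is called in electronic energy, in 71 pairs, the order holds in free energy in 44, turns in none and is too close to call in 27; this pair is among those counted. When a further pair of the class is taken up, what the gap is in electronic energy serves as the estimate in free energy, and eight of ten stay within 0.3 kcal/mol of that; a barrier by itself moves by 2.2 kcal/mol in the median, at least twice as far as a gap (0.1 kcal/mol); how true the harmonic treatment is lies outside these numbers. For this pair the gap's move is 0.9 kcal/mol: beyond the 0.3 kcal/mol that covers eight cases of ten; and the order that is called in electronic energy cannot be called in free energy.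

How often such an estimate holds was counted on some computed cases of the class; for further cases it may hold less often.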